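Drawn out, the reactant `[H]/N=[C:1](\[NH2:4])C[CH2:3][C:7](C)=O` is a chain with a functional group at each end. C1 is an amidine carbon: it carries an imine nitrogen by a double bond, the amino nitrogen N4 by a single bond, and a methylene group. That methylene is joined to C3, a second methylene, and C3 is bonded to C7, the carbonyl carbon of a methyl ketone.

The products are `N=[C:1]1C[CH2:3]1` and `C[C:7]([NH2:4])=O`. To get there, C3-C1 forms and C7-N4 forms, while C3-C7 breaks and C1-N4 breaks. C1 and C3 are already linked through the methylene between them, so the new carbon-carbon bond closes a three-membered ring. The amino group ends up on the carbonyl carbon as an amide. At the transition state the four reacting atoms C1, C3, C7 and N4 make up a ring of four.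

What would one expect from the structures alone? The forecaster reasoned that the amino nitrogen would add to the carbonyl carbon as the opening move. It reasoned that this addition would push C7 toward a tetrahedral arrangement, so that the bond from C7 to C3 should be the natural one to give way. The forecaster expected C3 to swing onto C1 and expel N4 only once C3-C7 had loosened, so that C3-C7 would change before C3-C1. The forecaster pictured two stages through one saddle point, an addition stage and then a stage of ring closure and amidine cleavage. The forecaster argued that ring closure and loss of N4 would come after the costly bond breaking, so the transition state should be late. For a neutral and unassisted reshuffle of four bonds the forecaster expected a costly climb and committed to a figure for it.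

Two conventions are needed for following the path. For energies, unless something else is named, an energy here is an electronic energy at B3LYP-D3(BJ)/def2-SVP in the gas phase, and a barrier is counted from the minimum at the reactant end of the path. For bonds, the bond orders are of Wiberg's kind, in the IAO basis.

Where do the four atoms stand at the reactant end of the stretch? The thing to look at is the distance between N4 and C7: at 1% of the stretch of the path in which the bonds change the electronic energy at B3LYP-D3(BJ)/def2-SVP in the gas phase is 22.9 kcal/mol above the minimum at the reactant end of the path, with C3-C1 at 2.34 Å (bond order 0.01), C7-N4 at 2.23 Å (0.11), C3-C7 at 1.62 Å (0.93), C1-N4 at 1.38 Å (1.12).

Which bonds change in which order? For the nitrogen's two bonds, along the path C7-N4 changes before C1-N4. For the two new bonds, along the path C3-C1 lags behind C7-N4. For the two bonds that break, along the path C3-C7 changes before C1-N4. On the two bonds of C3: the blind forecast that C3-C7 would change before C3-C1 along the path stays open: the calculation does not settle it.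

Does the path divide? The forecast that the path would run in two stages does not hold: the path runs in one stage.

Where does the saddle point lie? In the calculation, the transition state comes at 66% of the stretch of the path in which the bonds change. The blind forecast that the transition state would be late holds: judged by how far the bond changes have come, the transition state is late.

How high is the saddle point? The path tops out with a barrier in electronic energy above the minimum at the reactant end of the path at B3LYP-D3(BJ)/def2-SVP in the gas phase that comes to 94.5 kcal/mol. A single-point energy on the same geometries gives a barrier in electronic energy above the minimum at the reactant end of the path at ωB97M-V/def2-TZVP//B3LYP-D3(BJ)/def2-SVP in the gas phase that comes to 95.4 kcal/mol. As to the height, the blind forecast of 58.0 kcal/mol for the barrier in electronic energy above the minimum at the reactant end of the path at B3LYP-D3(BJ)/def2-SVP in the gas phase came out 36.5 kcal/mol too low.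

What is left at the product end? The place to look is the remaining contact between C1 and the departing nitrogen: at 99% of the stretch of the path in which the bonds change the electronic energy at B3LYP-D3(BJ)/def2-SVP in the gas phase is 59.1 kcal/mol above the minimum at the reactant end of the path, with C3-C1 at 1.49 Å (bond order 0.97), C7-N4 at 1.38 Å (1.15), C3-C7 at 2.78 Å (0.00), C1-N4 at 2.14 Å (0.13).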